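On the left of `C/[CH:4]=[O+:5]/[BH3-:3]>>C[CH2:4][O:5][BH2:3]`, a methyl group and one hydrogen sit on C4, and three hydrogens sit on B3, H3 among them. The step drawn here, read from left to right, is a hydride shift from boron to carbon in the Lewis adduct of a borane and a carbonyl compound. The reactant is the adduct of acetaldehyde and borane: C4 is doubly bonded to O5, O5 is bonded to B3, and the drawing places a formal positive charge on O5 and a formal negative charge on B3. The product is ethoxyborane, a neutral molecule with no formal charges. One bond is new on the product side, H3-C4, and one is gone, B3-H3. C4-O5 drops to a single bond. On the product side C4 carries the methyl group, the former H3 and its original hydrogen, along with O5. B3 there has three neighbours: two hydrogens and O5. Both levels are run on one set of geometries, from B3LYP-D3(BJ)/def2-SVP; a reaction energy is the difference between the reactant and the product, each at its lowest located minimum; all energies are electronic energies in the gas phase. From B3LYP-D3(BJ)/def2-SVP to B3LYP-D3(BJ)/def2-TZVP this step's reaction energy goes from -37.4 kcal/mol to -36.6 kcal/mol: the reaction energy shifts by +0.8 kcal/mol. Among the 253 steps counted for this class, the same change of level shifts the reaction energy by +1.1 kcal/mol in the median, by +0.3 kcal/mol to +1.5 kcal/mol in eight of ten; this step, one of those counted, lies inside that span. As to a further step of the class, the estimate of the reaction energy at B3LYP-D3(BJ)/def2-TZVP is the value at B3LYP-D3(BJ)/def2-SVP plus 1.1 kcal/mol, usually to within 0.8 kcal/mol (how far the span above reaches from its median); the margin tells how well the one level can stand in for the other in this class, not how accurate either is. For this step the rule yields -37.4 kcal/mol plus 1.1 kcal/mol, that is -36.3 kcal/mol, against -36.6 kcal/mol at B3LYP-D3(BJ)/def2-TZVP, 0.3 kcal/mol away, inside the margin.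

How often such an estimate holds was counted on some computed cases of the class; for further cases it may hold less often.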